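Which bonds change between the labelled atoms in `C/[N+:2]([CH2-:3])=[CH:8]/C#N.C[C:6]#[CH:7]>>C[N:2]1[CH2:3][C:6](C)=[CH:7][C@@H:8]1C#N`, and what barrier does the calculation give for this step?

Of bonds to be broken the drawing has none; the bonds to be made are C8-C7 and C3-C6. The step drawn here, read from left to right, is a 1,3-dipolar cycloaddition of an azomethine ylide to an alkyne. One molecule carries a positive charge on N2, which bears a methyl group, and a negative charge on its methylene end, C3, bonded to N2. N2 is double-bonded to C8, and C8 bears one hydrogen and the cyano group. The other molecule is propyne: C6 bears the methyl group, C7 bears one hydrogen, and the two share a triple bond. New in the product is a five-membered ring of N2, C3, C6, C7 and C8. C7-C6 is a double bond there, C8 is a stereocentre, and N2 is neutral, with single bonds only.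

Geometries from B3LYP-D3(BJ)/def2-SVP; on them electronic energies in the gas phase, barriers from the separated molecules. Between B3LYP-D3(BJ)/def2-SVP and B3LYP-D3(BJ)/def2-TZVP this step's barrier moves by +2.5 kcal/mol: from 3.4 kcal/mol to 5.9 kcal/mol. Of its class 49 steps are computed alike: for them that move has a median of +2.6 kcal/mol, and eight of ten lie between +2.1 kcal/mol and +3.0 kcal/mol: this step lies inside that span. For a next step of this class computed alike, add the class's median to its barrier at B3LYP-D3(BJ)/def2-SVP and allow 0.5 kcal/mol either way for the barrier at B3LYP-D3(BJ)/def2-TZVP: in the class itself that held for eight of ten or more of the steps. With nothing added this step's barrier at B3LYP-D3(BJ)/def2-SVP lies 2.5 kcal/mol from the one at B3LYP-D3(BJ)/def2-TZVP; the class's median brings it to 6.0 kcal/mol, which is 0.1 kcal/mol off: within the allowance. The 49 steps counted include this step.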